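Two amino groups sit on neighbouring ring carbons of the reactant, a saturated ring of three carbons and one oxygen, in the step `N[CH:1]1[O:7][CH2:5][CH:6]1N>>N/[CH:1]=[CH:6]\N.[O:7]=[CH2:5]`. A carbon-carbon bond breaks, a carbon-oxygen bond breaks, a carbon-carbon single bond becomes a double bond and a carbon-oxygen single bond becomes a double bond: this pattern the step shares with the other members of its class, steps that start from one molecule, all from two public data sets, all recomputed alike. For the class it counts which bonds change and which of them share an atom, nothing else in the molecule; no member has more than 9 non-hydrogen atoms. The reactant is a diaminooxetane, and C1, O7, C5 and C6 make up its ring of four atoms. C1 carries one amino group and one hydrogen, and it is bonded to the ring oxygen O7 and to C6. C6 carries the second amino group and one hydrogen, and it is bonded to C1 and to the methylene carbon C5. C5 carries two hydrogens and links C6 to O7. O7 bears no hydrogen, and its two bonds both belong to the ring. The two bonds that break share no atom: C5-C6 breaks and C1-O7 breaks. One molecule thereby becomes two. C1-C6 rises to a double bond, giving a diaminoethene whose carbons each bear one amino group and one hydrogen. C5-O7 rises to a double bond, giving formaldehyde, with its two hydrogens on C5. At the saddle point the reacting atoms form a ring of four atoms. On geometries from B3LYP-D3(BJ)/def2-SVP throughout: electronic energies in the gas phase, with barriers from the minimum at the reactant end of the path. This step's barrier is 38.9 kcal/mol at B3LYP/def2-SVP and 38.5 kcal/mol at B3LYP-D3(BJ)/def2-SVP: it moves by -0.4 kcal/mol. Eight of ten of the 99 steps of its class computed alike show a move between -0.8 kcal/mol and -0.2 kcal/mol, with a median of -0.5 kcal/mol: this step lies inside that span. The barrier at B3LYP-D3(BJ)/def2-SVP of a next step computed alike is estimated by its barrier at B3LYP/def2-SVP with the class's median added, give or take 0.3 kcal/mol: it held in eight of ten or more of these steps. If nothing is added, this step's barrier at B3LYP/def2-SVP is 0.4 kcal/mol off the one at B3LYP-D3(BJ)/def2-SVP; the class's median added gives a sum of 38.4 kcal/mol, 0.1 kcal/mol away: within the allowance. This step is one of the 99 steps counted.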